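In `CC(=O)[CH:2]=[N+:8]=[N-:6].CC(=O)[C:3]#[CH:9]>>CC(=O)[C@@H:2]1[N:8]=[N:6][C:3](C(C)=O)=[CH:9]1`, the bonds to be made are C2-C9 and N6-C3.

The step drawn here, read from left to right, is a 1,3-dipolar cycloaddition of a diazo compound to an alkyne.

Neither partner loses an atom, and no pair of bonded atoms comes apart on the way to the product. One molecule on the left is the diazo compound: C2 carries one hydrogen and an acetyl group and is doubly bonded to N8, which bears the formal positive charge, while the terminal N6 bears the formal negative charge. The other is the alkyne, whose terminal carbon C9 carries one hydrogen and is triply bonded to C3, which carries an acetyl group of its own. The right side holds one molecule, a ring of five atoms with no formal charges, running through C2, N8, N6, C3 and C9. The new bond C2-C9 joins the diazo carbon to the terminal alkyne carbon, and the new bond N6-C3 joins the terminal nitrogen to the alkyne carbon bearing the acetyl group. C2-N8 drops to a single bond, and C9-C3 drops to a double bond. In the ring, C2 has four different neighbours, namely hydrogen, the acetyl carbon, N8 and C9, and it is drawn with a defined configuration.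

All energies are electronic energies in the gas phase; each reaction energy is taken between the separate, relaxed molecules of the two sides; both levels are run on one set of geometries, from B3LYP-D3(BJ)/def2-SVP. At B3LYP-D3(BJ)/def2-SVP this step's reaction energy is -50.1 kcal/mol; at B3LYP-D3(BJ)/def2-TZVP it is -43.4 kcal/mol: the reaction energy shifts by +6.7 kcal/mol. For this class (479 counted steps), the same change of level shifts the reaction energy by +5.4 kcal/mol in the median, by +4.5 kcal/mol to +7.5 kcal/mol in eight of ten; this step, one of those counted, lies inside that span. With a further step of this class in hand, its reaction energy at B3LYP-D3(BJ)/def2-SVP plus 5.4 kcal/mol stands for the one at B3LYP-D3(BJ)/def2-TZVP, allowing 2.1 kcal/mol (how far the span above reaches from its median); the margin tells how well the one level can stand in for the other in this class, not how accurate either is. For this step the rule yields -50.1 kcal/mol plus 5.4 kcal/mol, that is -44.7 kcal/mol, against -43.4 kcal/mol at B3LYP-D3(BJ)/def2-TZVP; the difference, 1.3 kcal/mol, is inside the margin. For steps of this kind the more reliable ωB97M-V/def2-TZVP puts the reaction energy about 8 kcal/mol lower than B3LYP-D3(BJ)/def2-TZVP does, which would make it about -51 kcal/mol for this step.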